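The forecaster pictured a single cyclic shift on seeing `[CH:8]#[C:5][C@@H:9]([O:7][CH:4]=[CH2:6])c1ccc(C)cc1` and `Cc1ccc([CH:9]=[C:5]=[CH:8][CH2:6][CH:4]=[O:7])cc1`. I follow that thought. Let me lay out the atoms. C9 carries the aryl ring, the alkyne carbon C5 and the ether oxygen O7. O7 is bonded to C4, and C4 is doubly bonded to C6. C5 is triply bonded to C8. In the product C6-C8 is a new bond and O7-C9 is lost. C4 and O7 end as an aldehyde, and C4-C6 drops to a single bond. C9, C5 and C8 end as an allene. Six atoms take part: C9, O7, C4, C6, C8 and C5.

Now the reasoning from the structures alone. The forecaster reasoned that the linear alkyne end would approach C6 awkwardly, and that this would push the barrier up and keep the forming bond long. It reasoned that positive character would build at C9 as the bond to oxygen loosens. The forecaster thought that the benzylic aryl group would stabilise that character, so the carbon-oxygen bond should be quite stretched at the saddle point. The forecaster argued that the substituent would pull the barrier down again. It reasoned that making a carbonyl and an allene should release much free energy, and that this drive should pull the barrier down as well. The forecaster concluded that breaking and making would be in balance, so the saddle point should sit midway along the path.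

That is the whole forecast. Now I go to the geometry. I take the new carbon-carbon contact as my starting question. The optimised saddle point has C6-C8 at 2.44 Å at the transition state. The forecast of 2.28 Å for C6-C8 was 0.16 Å too short. For scale, the finished bond has C6-C8 at 1.51 Å at the product end of the path.

Next the ether bond. It starts with O7-C9 at 1.43 Å at the reactant end of the path. At the saddle point I find O7-C9 at 1.91 Å at the transition state. On this distance, the forecast of 1.98 Å for O7-C9 was 0.07 Å too long, which counts as a hit.

How does the molecule move across the top? The structure has a single imaginary frequency of 391i cm-1. Within that mode, C6-C8 makes up 51% of the stretching of the two forming and breaking bonds in the imaginary mode.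

Now an energy is needed, and a convention comes with it: unless something else is named, an energy here is a free energy (harmonic, 1 atm) at ωB97M-V/def2-TZVP on geometries from B3LYP-D3(BJ)/def2-SVP in the gas phase, and a barrier is counted from the minimum at the reactant end of the path. I check the spread of methods before I commit to one value. On the geometries optimised at B3LYP-D3(BJ)/def2-SVP, the saddle point's and those of the minima on both sides, the barrier in free energy (harmonic, 1 atm) above the minimum at the reactant end of the path in the gas phase comes to 22.6 kcal/mol at B3LYP-D3(BJ)/def2-SVP, 30.3 kcal/mol at M06-2X/def2-TZVP, 28.2 kcal/mol at ωB97X-D/6-311+G(d,p), 28.9 kcal/mol at ωB97X-D/def2-TZVP and 29.4 kcal/mol at ωB97M-V/def2-TZVP. As for the height, the blind forecast of 28.0 kcal/mol for the barrier in free energy (harmonic, 1 atm) above the minimum at the reactant end of the path at ωB97M-V/def2-TZVP//B3LYP-D3(BJ)/def2-SVP in the gas phase was 1.4 kcal/mol too low, which counts as a hit. The other end of the path comes next. The calculation finds a reaction energy in free energy (harmonic, 1 atm) between the minima at the two ends of the path at ωB97M-V/def2-TZVP//B3LYP-D3(BJ)/def2-SVP in the gas phase that comes to -25.0 kcal/mol.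

How far have the bonds come at the top? One note on terms: bond orders are Wiberg bond orders in the IAO basis and charges are IAO charges, at B3LYP-D3(BJ)/def2-SVP. For the forming bond, C6-C8 has covered 22% of the way to its product bond order at the transition state. For the breaking bond, O7-C9 has covered 54% of the way to its product bond order. By bond order, breaking runs ahead of making, rather than being in balance with it as forecast. Averaged, the two forming and breaking bonds have made 38% of their change in bond order on average. Where the saddle point lies along the path is my remaining question: the blind forecast that the transition state would be central does not hold: this is an early transition state.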